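The groups at the reacting atoms can be read straight from the drawing, `O=[N+]([O-])c1cccc(-c2cc[c:5](-[c:7]3[n:8][o:2][c:4](=O)[o:6]3)cc2)c1>>O=[C:4]=[O:2].O=[N+]([O-])c1cccc(-c2cc[c:5]([N:8]=[C:7]=[O:6])cc2)c1`: an aryl carbon, C5, sits on C7 of a five-membered ring, and a carbonyl oxygen sits on C4 of that ring. As drawn, from left to right, this step is a loss of carbon dioxide from a dioxazolone to an isocyanate (the Lossen type).

The reactant, `O=[c:4]1[o:2][n:8][c:7](-[c:5]2ccc(-c3cccc([N+](=O)[O-])c3)cc2)[o:6]1`, is a dioxazolone whose ring is made of C7, N8, O2, C4 and O6. C7 bears the aryl group through C5 and is double-bonded to N8. N8 is joined to O2, O2 to C4, and C4 to O6, which is bonded to C7. C4 also holds the carbonyl oxygen, an atom without a label that stays on C4 in the product. The aryl group is a benzene ring with a second benzene ring para to C5, and this outer ring carries a nitro group meta to the bond between the two rings. Neither the nitro group nor the outer ring takes part in any bond that changes. The nitro group holds the only formal charges in the molecule, and none of the reacting atoms bears a hydrogen.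

Three bonds break: C5-C7, N8-O2 and C4-O6. One bond forms: C5-N8. C7-O6 rises to a double bond, and O2-C4 rises to a double bond. The five-membered ring is gone from both products. One product is carbon dioxide, `O=[C:4]=[O:2]`, where C4 bears O2 and the carbonyl oxygen. The other is the isocyanate `[O:6]=[C:7]=[N:8][c:5]1ccc(-c2cccc([N+](=O)[O-])c2)cc1`, where N8 now bears the aryl group through C5 and C7 has N8 and O6 as its two neighbours.

On geometries from B3LYP-D3(BJ)/def2-SVP throughout: electronic energies in the gas phase, with barriers from the reactant at its lowest located minimum. Between B3LYP-D3(BJ)/def2-SVP and ωB97M-V/def2-TZVP this step's barrier moves by +2.7 kcal/mol: from 42.3 kcal/mol to 45.0 kcal/mol. For that change the class's median is +3.4 kcal/mol over 132 steps computed alike; eight of ten lie between +2.7 kcal/mol and +4.7 kcal/mol; this step lies at the lower edge of that span. In eight of ten or more of these steps the class's median, added to the barrier at B3LYP-D3(BJ)/def2-SVP, gave the barrier at ωB97M-V/def2-TZVP to within 1.3 kcal/mol: on a next step of the class computed alike allow for that much. Tried on this step: 45.7 kcal/mol expected, 45.0 kcal/mol found at ωB97M-V/def2-TZVP: off by 0.7 kcal/mol, inside the allowance.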